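`C[C@]1(C=O)C[C@:1]2(C)[N:2]=[CH:7][C@H:5]1[N:9]=[N:4]2>>C[C@]1(C=O)C[C:1](C)=[N:2][CH:7]=[CH:5]1.[N:9]#[N:4]`

`CC[C@@]1(C)C[C@:1]2(C)[N:2]=[CH:7][C@H:5]1[N:9]=[N:4]2>>CC[C@@]1(C)C[C:1](C)=[N:2][CH:7]=[CH:5]1.[N:9]#[N:4]`

As drawn, from left to right, either reaction is a retro-Diels-Alder loss of dinitrogen from the bridged adduct of an azine and an alkene or allene.

The formyl member and the ethyl member share one bicyclic core. Two bridgehead atoms, C1 and C5, are joined by three bridges of two atoms each: N4 and N9, linked by a double bond; N2 and C7, also linked by a double bond; and a carbon bridge made of a methylene carbon and a quaternary carbon. C1 carries a methyl group, and C5 carries a hydrogen. In each member, C1-N4 and N9-C5 break, which frees N4 and N9 as dinitrogen. N4-N9 rises to a triple bond. C1-N2 rises to a double bond, C7-N2 drops to a single bond, and C5-C7 rises to a double bond. The quaternary carbon is bonded to C5 and to the methylene carbon, and the methylene carbon is bonded to C1. This quaternary carbon bears a methyl group in each member. Its fourth substituent is the one group that differs: a formyl group in the formyl member, an ethyl group in the ethyl member. That group stands on an atom next to C5, which loses a bond. Each member gives dinitrogen and a monocyclic six-membered ring holding one nitrogen atom. The methyl group on C1 and the substituents of the quaternary carbon stay in place on that ring.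

Both media use one set of geometries, optimised in the gas phase; either member's barrier starts from the reactant at its lowest located minimum; electronic energy and the level B3LYP-D3(BJ)/def2-SVP apply to every barrier here; no lower barrier is named where the two lie within 1.0 kcal/mol. The formyl member's barrier stands at 6.9 kcal/mol and the ethyl member's at 8.0 kcal/mol in the gas phase; the formyl member's is the lower by 1.1 kcal/mol. The barriers in a conductor-like polarizable continuum model of toluene are 7.9 kcal/mol for the formyl member and 8.9 kcal/mol for the ethyl member; the gap, 1.0 kcal/mol, is too close to call. Going from the gas phase to the conductor-like model of toluene, the barrier of the formyl member moves by +1.0 kcal/mol, that of the ethyl member by +0.9 kcal/mol; taken as the ethyl member's barrier less the formyl member's, the gap is +1.1 kcal/mol in the gas phase and +1.0 kcal/mol in the conductor-like model of toluene, a move of 0.1 kcal/mol. For the 416 pairs counted in this class, which 385 reactions make up, the same change of medium moves a barrier by 1.0 kcal/mol in the median and a pair's gap by 0.1 kcal/mol, sizes without sign; eight of ten gaps move by 0.2 kcal/mol or less; 71 of the pairs have a gap that is called in the gas phase: in the conductor-like model of toluene the order is kept in 58 of these, turned round in none and too close to call in 13; the class's count takes in this pair too. When a further pair of the class is taken up, take the gap in the gas phase as the estimate of the gap in the conductor-like model of toluene, usually to within 0.2 kcal/mol; the barriers themselves move at least twice as far: 1.0 kcal/mol in the median against 0.1 kcal/mol; these numbers leave aside how near the continuum model comes to the truth. For this pair the gap's move is 0.1 kcal/mol: within the 0.2 kcal/mol that covers eight cases of ten; the order of the two is called in the gas phase and too close to call in the conductor-like model of toluene.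

How often such an estimate holds was counted on some computed cases of the class; for further cases it may hold less often.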